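Let us put the reactant on the board, `C[N:5]1[N:3]=[C:8]=[CH:6][C:4]1=[CH2:2]`, and simply read it. It is a five-membered ring made of N5, N3, C8, C6 and C4. N5 carries a methyl group and is bonded to N3 on one side and to C4 on the other. C4 carries an exocyclic methylene, C2. C8 sits between N3 and C6 and is drawn with a double bond to each of them, so a cumulated unit lies inside the ring. Now the product, `C[N:5]=[N+:3]=[C-:8][CH:6]=[C:4]=[CH2:2]`: an open chain. Only one bond is cut as drawn: N5-C4 breaks, and nothing new forms in exchange. On paper C4-C6 rises to a double bond, so C2, C4 and C6 end up as an allene, while C6-C8 drops to a single bond and N5-N3 rises to a double bond. N3 ends with a formal positive charge and C8 with a formal negative one.

What would one say from the drawings alone? The forecaster reasoned that a cumulated unit bent into a small ring stores energy, and that opening it should release that energy as two linear pieces. The forecaster concluded that the step should therefore run strongly toward the product. With such a driving force, the nitrogen-carbon bond was expected to give way after only a small stretch, so the saddle point should come early. The forecaster thought the methyl group on the nitrogen would help the developing positive character next door, and that the methylene-bearing carbon would only need to straighten. All of this should make the barrier low. With a single bond to cut and no partner bond to make, the forecaster expected one continuous passage over one saddle.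

Now we walk the computed path. Two conventions to start with: bond orders are Wiberg bond orders in the IAO basis and charges are IAO charges, and what follows is electronic energy at B3LYP-D3(BJ)/def2-SVP in the gas phase wherever nothing else is named, with each barrier counted from the minimum at the reactant end of the path.

The thing to watch is the nitrogen-carbon contact that holds the ring shut. We go straight to the top of the profile, where at 61% of the stretch of the path in which the bonds change the electronic energy at B3LYP-D3(BJ)/def2-SVP in the gas phase is 30.7 kcal/mol above the minimum at the reactant end of the path, with N5-C4 at 2.09 Å (bond order 0.36). That is the saddle point itself, for the transition state lies at 61% of the stretch of the path in which the bonds change. On its position: the blind forecast that the transition state would be early does not hold: judged by how far the bond changes have come, the transition state is late.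

How high is the climb? We find a barrier of 30.7 kcal/mol in electronic energy above the minimum at the reactant end of the path at B3LYP-D3(BJ)/def2-SVP in the gas phase. A single-point energy on the same geometry gives a barrier of 29.7 kcal/mol in electronic energy above the minimum at the reactant end of the path at ωB97M-V/def2-TZVP//B3LYP-D3(BJ)/def2-SVP in the gas phase. The blind forecast of 12.0 kcal/mol for the barrier in electronic energy above the minimum at the reactant end of the path at B3LYP-D3(BJ)/def2-SVP in the gas phase came out 18.7 kcal/mol too low.

Next we look toward the product end and ask how open the ring is there and where the energy stands: at 96% of the stretch of the path in which the bonds change the electronic energy at B3LYP-D3(BJ)/def2-SVP in the gas phase is 23.8 kcal/mol above the minimum at the reactant end of the path, with N5-C4 at 2.46 Å (bond order 0.11).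

As for the way the bond changes are spread over the path, the blind forecast that the path would run in one stage holds: along the path the bonds change in one stage.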